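The bond change is read first from the drawing: `[Pd+:5](<-[P:1](c1ccccc1)(c1ccccc1)c1ccccc1)(<-[OH:4][B-:3](O)(O)[c:6]1cccs1)[c:2]1ncc(NC(c2cc(C(F)(F)F)ccc2)=O)nc1C>>[Pd:5](<-[P:1](c1ccccc1)(c1ccccc1)c1ccccc1)(<-[OH:4][B:3](O)O)([c:2]1c(nc(cn1)NC(=O)c1cccc(c1)C(F)(F)F)C)[c:6]1cccs1`

Pd5-C6 forms and C6-B3 breaks. What happens here is an aryl transfer from boron to palladium (a transmetalation). At the start Pd5 holds a formal positive charge and holds a pyrazinyl ring through C2; that ring bears a methyl group and an amide leading to a trifluoromethylbenzene. B3 carries a formal negative charge, holds a thienyl ring through C6, and is tied to the metal through the hydroxyl oxygen O4. The phosphine is triphenylphosphine, bound through P1. At the start C6 is bound to B3 and already reaches the fourth site on Pd5. The end puts the thienyl ring on Pd5 through C6, keeps the pyrazinyl ring on Pd5 through C2, and leaves B3 neutral, held to the metal through O4 alone. OrbMol v2 (a neural network potential) gave both geometries and energies.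

The forecaster, given only the drawing, took the cationic palladium with its electron-poor pyrazinyl ring to be strongly electrophilic at the site opposite P1. It took the electron-rich thienyl ring on the tetrahedral borate to be a good nucleophile at C6. As C6 already touched the metal and O4 was in place, it judged that little reorganisation was needed, and it pictured a cyclic saddle point of Pd5, O4, B3 and C6, with the ring tilted to feed its pi cloud to the metal. P1, lying opposite the incoming carbon, was held to oppose the new bond enough to keep a barrier in being, though a low one. The step was seen as clearly downhill, for it removed the charge separation between palladium and borate and left a neutral boric acid on a weak oxygen contact, at the price of the lost boron-carbon bond and of carbon groups sitting adjacent on the metal. The saddle point was placed early to middling, with the forming bond already near its final length and the breaking bond only partly stretched.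

The calculation then gives its own account of the step. The potential aims to copy ωB97M-V/def2-TZVPD. At the top of the barrier C6 stands opposite P1, and O4 opposite C2. Pd5-C6 is 2.12 Å at the top of the barrier, against 2.34 Å in the starting form and 2.05 Å in the final form. For the forming bond at the saddle point the guess came to 2.22 Å, 0.10 Å too long. In the starting form C6-B3 is 1.66 Å, at the top of the barrier 2.04 Å. The guess of 1.85 Å for the breaking bond at the saddle point was 0.19 Å too short. The surroundings of boron and the bonds around the metal complete the geometry. At the top of the barrier B3-O4 measures 1.47 Å; it is 1.54 Å in the starting form and 1.39 Å in the final form. At the top of the barrier the total of the angles between the oxygens at B3 comes to 345°; it is 331° in the starting form and 360° in the final form. In the starting form Pd5-O4 is 2.14 Å, at the top of the barrier 2.18 Å. At the top of the barrier Pd5-C2 measures 1.97 Å; it is 1.97 Å in the starting form and 1.96 Å in the final form. The angle P1-Pd5-C6 is 178° at the top of the barrier and 178° in the final form. The energies follow the geometry. Barriers count from the first minimum, as gas-phase electronic energy, where nothing else is named. The step passes over an 11.0 kcal/mol barrier in electronic energy. The path began from a single starting conformer. For the barrier in electronic energy the guess stood at 9.0 kcal/mol, 2.0 kcal/mol too low. With thermal terms added, this step carries a free energy barrier of 10.3 kcal/mol at 298 K (Grimme's treatment of low modes). The end lies 6.2 kcal/mol below the start in electronic energy. On the end minus the start in electronic energy the forecaster named -14.0 kcal/mol, which is 7.8 kcal/mol too low. In free energy at 298 K, end minus start is -6.7 kcal/mol. The path also carries a return barrier of 17.2 kcal/mol in electronic energy. Only this step of the cycle was calculated.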